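`[H]/[N:3]=[C:6](\C)NC(C)(C)[C:2](=O)[CH3:7]`

The bonds of this step change in a ring of four atoms at the saddle point: C2, C7, C6 and N3. The step as drawn is `[H]/[N:3]=[C:6](\C)NC(C)(C)[C:2](=O)[CH3:7]>>CC1(C)N[C:6](C)([CH3:7])[NH:3][C:2]1=O`. In this step, as in every member of its class, a carbon-carbon bond forms, a carbon-nitrogen bond forms, a carbon-carbon bond breaks and a carbon-nitrogen double bond becomes a single bond; the members are steps that start from one molecule, all from a public data set and recomputed here. Membership goes by the changing bonds and by which of them share an atom, not by what else the molecule bears; the largest member has 10 non-hydrogen atoms.

Take the starting molecule as a chemist would, from one end of the chain to the other. It is an open-chain amidine with a methyl ketone at its other end. N3 carries one hydrogen and a double bond to C6. C6 also bears a methyl group and a second nitrogen, which has one hydrogen of its own. That second nitrogen links to a carbon with two methyl groups, and this carbon is joined to the ketone carbon C2. C2 bears the ketone oxygen and the methyl group C7.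

Four bonds change at these atoms. C7-C2 breaks, and that takes the methyl group off the ketone carbon. C6-C7 forms, and the same methyl group now stands on the amidine carbon. N3-C2 forms, with N3 taking the place of C7 on the carbonyl carbon. C6-N3 drops to a single bond.

The product is a five-membered ring holding two nitrogens. C2, with its oxygen and N3, is now an amide carbon, and C6 is a saturated carbon bearing two methyl groups and two nitrogens.

The two barriers told here count from the minimum at the reactant end of the path; in this class one molecule passes through the saddle point; all at B3LYP-D3(BJ)/def2-SVP in the gas phase, the geometries and harmonic frequencies too. The zero-point energy is the vibrational energy left at absolute zero; the saddle point's share less the starting point's is added to the electronic barrier. This step's barrier: 64.7 kcal/mol in electronic energy, 63.1 kcal/mol with zero-point energy; the correction is -1.6 kcal/mol. 99 steps counted for the class: a median correction of -2.4 kcal/mol, four in five between -3.3 kcal/mol and -1.5 kcal/mol; this step's correction lies inside that range. An estimate for a further step of the class: its electronic barrier with 2.4 kcal/mol taken off, give or take 0.9 kcal/mol; at least four counted steps in five bear that out. For this step the median correction gives 62.3 kcal/mol, the computed barrier 63.1 kcal/mol: a gap of 0.8 kcal/mol, inside the margin.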